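`COC(=O)[C:7]1=[C:1](c2ccccc2F)[O:10][C:2](=[O:3])[C:5]1=[O:4]`

The five-membered ring of the reactant holds one oxygen, O10, and four carbons. C2 carries the carbonyl oxygen O3 and stands between O10 and C5. C5 carries the carbonyl oxygen O4 and is joined to C7, which bears the ester group. C7 is double-bonded to C1, which bears the fluorinated phenyl ring and closes the ring through O10.

The step is drawn as `COC(=O)[C:7]1=[C:1](c2ccccc2F)[O:10][C:2](=[O:3])[C:5]1=[O:4]>>COC(=O)[C:7]([C:1](c1ccccc1F)=[O:10])=[C:5]=[O:4].[C-:2]#[O+:3]`.

The step drawn here, read from left to right, is a loss of carbon monoxide from a furan-2,3-dione to an alpha-oxoketene.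

Two bonds break, O10-C2 and C2-C5, and C2 leaves with O3 as carbon monoxide. O10-C1 rises to a double bond, as does C5-C7, and C7-C1 drops to a single bond.

From the structures one would expect the loss of two sigma bonds to cost energy at the saddle point. The forecaster reasoned that conjugation of the ester group and the aryl ketone with the forming ketene should ease that cost. The forecaster argued that the adjacent carbonyl groups at C2 and C5 should push the ring toward fragmentation. The forecaster concluded that such a fragmentation should need only gentle heating. The forecaster judged that the two single bonds lost would weigh against the strong carbon-oxygen triple bond and the new carbon-carbon double bond. The forecaster expected the fragmentation to be uphill in electronic energy.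

The next question is how high the saddle point lies. What follows is electronic energy at ωB97M-V/def2-TZVP on geometries from B3LYP-D3(BJ)/def2-SVP in the gas phase wherever nothing else is named, with each barrier counted from the reactant at its lowest located minimum. The calculation gives a barrier of 27.3 kcal/mol in electronic energy above the reactant at its lowest located minimum at ωB97M-V/def2-TZVP//B3LYP-D3(BJ)/def2-SVP in the gas phase. The blind forecast of 31.0 kcal/mol for the barrier in electronic energy above the reactant at its lowest located minimum at ωB97M-V/def2-TZVP//B3LYP-D3(BJ)/def2-SVP in the gas phase was 3.7 kcal/mol too high.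

The same saddle point can be quoted in other kinds of energy. Zero-point energy comes first, and the step then shows a barrier of 24.5 kcal/mol in electronic energy with zero-point energy above the reactant at its lowest located minimum at ωB97M-V/def2-TZVP//B3LYP-D3(BJ)/def2-SVP in the gas phase. The enthalpy of activation is the enthalpy of the saddle point minus that of the reactant: electronic energy plus zero-point and thermal energy and the pressure-volume term. On that footing the step has a barrier of 25.1 kcal/mol in enthalpy above the reactant at its lowest located minimum at ωB97M-V/def2-TZVP//B3LYP-D3(BJ)/def2-SVP in the gas phase. Free energy brings a barrier of 23.5 kcal/mol in free energy (harmonic, 1 atm) above the reactant at its lowest located minimum at ωB97M-V/def2-TZVP//B3LYP-D3(BJ)/def2-SVP in the gas phase. The treatment of the low modes brings a barrier of 23.8 kcal/mol in free energy (low modes after Grimme, 1 atm) above the reactant at its lowest located minimum at ωB97M-V/def2-TZVP//B3LYP-D3(BJ)/def2-SVP in the gas phase. Changing the standard state brings a barrier of 23.5 kcal/mol in free energy (harmonic, 1 M) above the reactant at its lowest located minimum at ωB97M-V/def2-TZVP//B3LYP-D3(BJ)/def2-SVP in the gas phase and a barrier of 23.8 kcal/mol in free energy (low modes after Grimme, 1 M) above the reactant at its lowest located minimum at ωB97M-V/def2-TZVP//B3LYP-D3(BJ)/def2-SVP in the gas phase.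

Now the level of theory. The barrier in electronic energy above the reactant at its lowest located minimum in the gas phase, always with the saddle point and the minima on both sides as optimised at B3LYP-D3(BJ)/def2-SVP, comes to 28.2 kcal/mol at B3LYP-D3(BJ)/def2-SVP, 25.0 kcal/mol at B3LYP-D3(BJ)/def2-TZVP, 32.1 kcal/mol at PBE0-D3(BJ)/def2-TZVP, 28.9 kcal/mol at ωB97X-D/6-311+G(d,p) and 27.3 kcal/mol at ωB97M-V/def2-TZVP. Going from B3LYP-D3(BJ)/def2-SVP to B3LYP-D3(BJ)/def2-TZVP//B3LYP-D3(BJ)/def2-SVP, in electronic energy in the gas phase, lowers the barrier, counted from the reactant at its lowest located minimum, by 3.2 kcal/mol. In the same comparison, going from B3LYP-D3(BJ)/def2-SVP to PBE0-D3(BJ)/def2-TZVP//B3LYP-D3(BJ)/def2-SVP, in electronic energy in the gas phase, raises the barrier, counted from the reactant at its lowest located minimum, by 3.9 kcal/mol. Finally, going from B3LYP-D3(BJ)/def2-SVP to ωB97X-D/6-311+G(d,p)//B3LYP-D3(BJ)/def2-SVP, in electronic energy in the gas phase, moves the barrier, counted from the reactant at its lowest located minimum, by 0.7 kcal/mol, which counts as about the same.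

The step ends with a reaction energy of 9.3 kcal/mol in electronic energy between the minima at the two ends of the path at ωB97M-V/def2-TZVP//B3LYP-D3(BJ)/def2-SVP in the gas phase. The geometry's own level gives a reaction energy of 16.2 kcal/mol in electronic energy between the minima at the two ends of the path at B3LYP-D3(BJ)/def2-SVP in the gas phase. Full separation gives a reaction energy of 11.3 kcal/mol in electronic energy between the separate, relaxed molecules of the two sides at ωB97M-V/def2-TZVP//B3LYP-D3(BJ)/def2-SVP in the gas phase. The blind forecast of 6.0 kcal/mol for the reaction energy in electronic energy between the separate, relaxed molecules of the two sides at ωB97M-V/def2-TZVP//B3LYP-D3(BJ)/def2-SVP in the gas phase was 5.3 kcal/mol too low.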